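Both reactions join the same diene, `C=CC(=C)OC(C)=O`, to an aldehyde, and both draw the same two new bonds. For the 2-furyl member the reaction reads `CC(=O)O[C:8]([CH:7]=[CH2:1])=[CH2:4].c1coc(C[CH:6]=[O:9])c1>>CC(=O)O[C:8]1=[CH:7][CH2:1][C@@H:6](Cc2ccco2)[O:9][CH2:4]1`. C1-C6 forms and C4-O9 forms, closing a ring of six atoms: C1, C6, O9, C4, C8 and C7. C1-C7, C4-C8 and C6-O9 drop to single bonds, and C7-C8 rises to a double bond. The acetoxy group stays on C8 throughout.

The one change lies in the aldehyde. In `[O:9]=[CH:6]Cc1ccco1` a 2-furyl group stands on the methylene carbon bonded to C6, and in `[O:9]=[CH:6]CF` a fluoro group stands on that carbon. The varied group therefore sits on no reacting atom; it stands on the neighbour of C6, an atom that gains a bond. What does this exchange do to the barrier, and what does it do to the transition state?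

For the energies, unless something else is named, an energy here is an electronic energy at ωB97M-V/def2-TZVP on geometries from B3LYP-D3(BJ)/def2-SVP in the gas phase and a barrier is counted from the separated molecules. In the calculation, going from the 2-furyl member to the fluoro member lowers the barrier in electronic energy above the separated molecules at ωB97M-V/def2-TZVP//B3LYP-D3(BJ)/def2-SVP in the gas phase by 1.8 kcal/mol, from 24.1 kcal/mol to 22.3 kcal/mol.

The transition state of the 2-furyl member has a ring of six reacting atoms and is endo; that of the fluoro member has a ring of six reacting atoms and is endo. For what comes next, by bond order is meant the Wiberg bond order in the IAO basis, by charge the IAO charge, at B3LYP-D3(BJ)/def2-SVP. Where on the path does each transition state stand? Computed for the pair, the transition state is central in both members.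

C1-C6 ends on C6, the atom beside the change, so how far has that bond come in each member? How far has C4-O9 come, the bond that ends on the aldehyde oxygen? And what charge sits on each of the four atoms that receive a new bond? Setting the two optimised structures side by side, the two members are about the same in the share of its change in bond order that C1-C6 has made, the share of its change in bond order that C4-O9 has made, the charge on C1, the charge on C4, the charge on C6 and the charge on O9, all at the transition state.

The step ends in the ring products. For these, the reaction energy in electronic energy between the separate, relaxed molecules of the two sides at ωB97M-V/def2-TZVP//B3LYP-D3(BJ)/def2-SVP in the gas phase for the 2-furyl member, -30.3 kcal/mol, and that for the fluoro member, -31.0 kcal/mol, are about the same.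

One further comparison stays with the pair: on the geometries' own terms, the barrier in electronic energy above the separated molecules at B3LYP-D3(BJ)/def2-SVP in the gas phase for the fluoro member, 15.9 kcal/mol, is lower than that for the 2-furyl member, 18.2 kcal/mol.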